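Three of the four reacting atoms in `[CH2:5]=[C:7](C)/[C:6](C)=[N:3]/C` carry a methyl group: N3, C6 and C7, and the fourth, C5, is a methylene end with two hydrogens. The step as drawn is `C/[N:3]=[C:6](\C)[C:7](C)=[CH2:5]>>C[N:3]1[CH2:5][C:7](C)=[C:6]1C`. A class means here the same pattern of bonds that form, break or change their order, between the same elements; its members are steps of two public data sets, computed anew. The reactant is an open-chain imine with a carbon-carbon double bond next to it: N3 is doubly bonded to C6, C6 is singly bonded to C7, and C7 is doubly bonded to C5. Neither C6 nor C7 bears a hydrogen, and N3 bears none either. Beyond its methyl group, C6 holds only N3 and C7; beyond its methyl group, C7 holds only C6 and C5. No ring is present in the reactant, and neither structure carries a formal charge. The two structures are isomers, so the step adds and removes no atom, and no hydrogen changes its place. One bond forms and none breaks, and three bonds change their order. C5-N3 forms, joining the two ends of the chain. C7-C5 drops to a single bond, C6-C7 rises to a double bond, and C6-N3 drops to a single bond. At the saddle point the reacting atoms form a ring of four atoms. The product is a four-membered azetine ring: N3 now has three single bonds, to its methyl group, C5 and C6; C5 remains a methylene, set between N3 and C7; and C6 and C7 each keep their methyl group on the ring's double bond. Electronic energies in the gas phase, barriers from the minimum at the reactant end of the path; both levels on geometries from B3LYP-D3(BJ)/def2-SVP. This step's barrier is 46.4 kcal/mol at M06-2X/def2-TZVP and 45.0 kcal/mol at ωB97M-V/def2-TZVP: it moves by -1.4 kcal/mol. The 261 steps of its class computed alike show -1.6 kcal/mol in the median for that change, eight of ten between -2.2 kcal/mol and -1.2 kcal/mol: this step lies inside that span. Add the class's median to a barrier at M06-2X/def2-TZVP: in eight of ten or more of these steps the sum lay within 0.6 kcal/mol of the barrier at ωB97M-V/def2-TZVP; on a next step of the class allow for as much. On this step itself 46.4 kcal/mol with the median added gives 44.8 kcal/mol, 0.2 kcal/mol from the 45.0 kcal/mol at ωB97M-V/def2-TZVP: within that allowance; taken as it is, the barrier at M06-2X/def2-TZVP misses that at ωB97M-V/def2-TZVP by 1.4 kcal/mol; this step is one of the 261 steps counted.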